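`CC/[C:8]([CH+:9][CH:4]=[CH2:7])=[CH:3]\[c:5]1ccccc1`

The bond to be made is C7-C3, and what has to be given up is the double-bond character of C7-C4 and C8-C3, in the reaction `CC/[C:8]([CH+:9][CH:4]=[CH2:7])=[CH:3]\[c:5]1ccccc1>>CC[C:8]1=[CH:9][CH+:4][CH2:7][C@@H:3]1[c:5]1ccccc1`. The step drawn here, read from left to right, is a 4 pi electrocyclic ring closure of a pentadienyl cation. The reactant is an open chain of five carbon atoms, C7, C4, C9, C8 and C3, with a formal positive charge drawn on C9. C7 is a methylene end, joined to C4 by a double bond. C4 carries one hydrogen and is bonded to C9, which also carries one hydrogen and stands between C4 and C8. C8 bears an ethyl group and carries no hydrogen. C8-C3 is drawn as a double bond, and its drawn geometry places the phenyl group of C3 on the same side as the ethyl group of C8. C3 carries one hydrogen, and its phenyl group is attached through the ring carbon C5. The two ends of the chain are C7, with two hydrogens, and C3, with one hydrogen and the phenyl group. The new bond C7-C3 joins these ends. C7-C4 drops to a single bond, and C8-C3 drops to a single bond. The product holds a five-membered ring made of C3, C7, C4, C9 and C8. Its ring double bond now links C8 and C9, the formal positive charge is drawn on C4, C7 is a ring methylene, and C3 is a stereocentre drawn with one configuration, bearing hydrogen and the phenyl group. The ethyl group stays on C8. Both barriers are electronic energies in the gas phase, counted from the reactant at its lowest located minimum, on geometries from B3LYP-D3(BJ)/def2-SVP. -1.9 kcal/mol: by so much this step's barrier moves from M06-2X/def2-TZVP, 11.3 kcal/mol, to ωB97M-V/def2-TZVP, 9.4 kcal/mol. For that change the class's median is -1.2 kcal/mol over 188 steps computed alike; eight of ten lie between -1.7 kcal/mol and -0.8 kcal/mol; this step lies under the lower end of that span. A next step of this class computed alike: its barrier at M06-2X/def2-TZVP plus the class's median, give or take 0.5 kcal/mol, is what to expect at ωB97M-V/def2-TZVP: it held in eight of ten or more of these steps. For this step the sum is 10.1 kcal/mol and the barrier at ωB97M-V/def2-TZVP 9.4 kcal/mol: 0.7 kcal/mol apart, outside the allowance; taken as it is, the barrier at M06-2X/def2-TZVP misses that at ωB97M-V/def2-TZVP by 1.9 kcal/mol; this step is one of the 188 steps counted.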